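`C[Si](C)(C)OC[CH2:1][N+:6]#[C-:5]`

Look at the bonds that have to change: C1-C5 forms and C1-N6 breaks. Here is the whole step as drawn: `C[Si](C)(C)OC[CH2:1][N+:6]#[C-:5]>>C[Si](C)(C)OC[CH2:1][C:5]#[N:6]`. What do you see at C1? In `[C-:5]#[N+:6][CH2:1]CO[Si](C)(C)C` this methylene carbon is joined to N6, and N6 is joined to the terminal atom C5 by a triple bond, with a formal plus charge on N6 and a formal minus charge on C5. In `C[Si](C)(C)OC[CH2:1][C:5]#[N:6]` the same methylene carbon is joined to C5, N6 is the terminal atom, and the formal charges are gone. So C1 has moved its link from one end of that two-atom unit to the other. The trimethylsilyl group, the oxygen and the second methylene carbon stand unchanged on both sides. The step drawn here, read from left to right, is a rearrangement of an isocyanide to a nitrile.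

Where do the structures come from? The saddle point and the minima on both sides were optimised at B3LYP-D3(BJ)/def2-SVP in gas phase, and every other level you meet here is a single point on those structures. Now, what are you asking? How high is that saddle point above the reactant? How much energy separates the two sides? And how far do those numbers differ from level to level?

You have three levels to walk through, so take one basis set after another, then one functional after the other. For all that comes now, energies are given in electronic energy at B3LYP-D3(BJ)/def2-SVP in the gas phase, unless something else is named, and a barrier is counted from the reactant at its lowest located minimum.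

Start with the level of the optimisation. The step faces a 44.2 kcal/mol barrier in electronic energy above the reactant at its lowest located minimum at B3LYP-D3(BJ)/def2-SVP in the gas phase. Across the step, the calculation arrives at a reaction energy in electronic energy between the separate, relaxed molecules of the two sides at B3LYP-D3(BJ)/def2-SVP in the gas phase that comes to -20.3 kcal/mol.

Which level comes next? Keep the functional and swap the basis set. The step now faces a 41.5 kcal/mol barrier in electronic energy above the reactant at its lowest located minimum at B3LYP-D3(BJ)/6-31G(d)//B3LYP-D3(BJ)/def2-SVP in the gas phase. Across the step, the figure is a reaction energy in electronic energy between the separate, relaxed molecules of the two sides at B3LYP-D3(BJ)/6-31G(d)//B3LYP-D3(BJ)/def2-SVP in the gas phase that comes to -21.6 kcal/mol. And the shift against the level of the optimisation? Going from B3LYP-D3(BJ)/def2-SVP to B3LYP-D3(BJ)/6-31G(d)//B3LYP-D3(BJ)/def2-SVP, in electronic energy in the gas phase, lowers the barrier, counted from the reactant at its lowest located minimum, by 2.8 kcal/mol.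

Now go back to the basis set of the optimisation and swap the functional. Here the step faces a 45.1 kcal/mol barrier in electronic energy above the reactant at its lowest located minimum at ωB97X-D/def2-SVP//B3LYP-D3(BJ)/def2-SVP in the gas phase. The two sides are then separated by a reaction energy in electronic energy between the separate, relaxed molecules of the two sides at ωB97X-D/def2-SVP//B3LYP-D3(BJ)/def2-SVP in the gas phase that comes to -20.3 kcal/mol. What is the shift this time? Going from B3LYP-D3(BJ)/def2-SVP to ωB97X-D/def2-SVP//B3LYP-D3(BJ)/def2-SVP, in electronic energy in the gas phase, moves the barrier, counted from the reactant at its lowest located minimum, by 0.9 kcal/mol, which counts as about the same.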